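In `FC(F)(F)[C:8]#[N+:6][O-:5].C/[CH:1]=[N:2]/c1ccc(F)cc1>>C[C@H:1]1[O:5][N:6]=[C:8](C(F)(F)F)[N:2]1c1ccc(F)cc1`, the bonds to be made are C8-N2 and O5-C1, and the bonds drawn with reduced order on the right are C8-N6 and N2-C1. As drawn, from left to right, this step is a 1,3-dipolar cycloaddition of a nitrile oxide to an imine.

The nitrile oxide here is trifluoroacetonitrile oxide. Its C8 carries a trifluoromethyl group and is triple-bonded to N6. N6 carries the formal positive charge, and O5, singly bonded to N6, carries the formal negative charge. The imine is built from a two-carbon aldehyde and a para-substituted aniline: C1 carries a methyl group and a hydrogen and is double-bonded to N2, and N2 carries a para-fluorophenyl group. Neither the trifluoromethyl group nor the aryl group has a bond that changes, and each stays on its own atom.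

The nitrile oxide brings three atoms to the new ring, C8, N6 and O5, and the imine brings two, C1 and N2. C8 gains N2 as a new bonding partner, and O5 gains C1. C8-N6 drops to a double bond, and N2-C1 drops to a single bond. O5-N6 is drawn as a single bond on both sides of the arrow.

What is new in the product is a five-membered ring of O5, N6, C8, N2 and C1, with both formal charges gone. C1 is now a stereocentre, drawn as one configuration, and N2 is now a ring nitrogen with three single bonds.

On geometries from B3LYP-D3(BJ)/def2-SVP throughout: electronic energies in the gas phase, with barriers from the separated molecules. This step's barrier is 2.2 kcal/mol at B3LYP-D3(BJ)/def2-SVP and 6.9 kcal/mol at ωB97M-V/def2-TZVP: it moves by +4.7 kcal/mol. Eight of ten of the 50 steps of its class computed alike show a move between +3.3 kcal/mol and +5.4 kcal/mol, with a median of +4.3 kcal/mol: this step lies inside that span. Add the class's median to a barrier at B3LYP-D3(BJ)/def2-SVP: in eight of ten or more of these steps the sum lay within 1.1 kcal/mol of the barrier at ωB97M-V/def2-TZVP; on a next step of the class allow for as much. On this step itself 2.2 kcal/mol with the median added gives 6.5 kcal/mol, 0.4 kcal/mol from the 6.9 kcal/mol at ωB97M-V/def2-TZVP: within that allowance; without the median added the miss is 4.7 kcal/mol; this step is one of the 50 steps counted.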